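A: How high is the barrier of this step, and how much does the number differ from one level of theory to another?

B: Start with what is drawn: `[CH2:5]=[N+:1]=[N-:9].C/[CH:8]=[CH:4]\C=O>>C[C@@H:8]1[N:9]=[N:1][CH2:5][C@@H:4]1C=O`. On the left, C5 is a methylene end bonded to N1, and N9 is the terminal nitrogen of the chain. In the alkene partner, C8 carries a methyl group and C4 carries the carbonyl group, so each alkene carbon bears one substituent. C5-C4 forms and N9-C8 forms, so a ring of five atoms closes through C4, C5, N1, N9 and C8. C5-N1 drops to a single bond, and C4-C8 drops to a single bond. The step drawn here, read from left to right, is a 1,3-dipolar cycloaddition of a diazo compound to an alkene.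

The saddle point and the minima on both sides were optimised at B3LYP-D3(BJ)/def2-SVP in the gas phase. There the reacting atoms of the saddle point form a ring of five atoms, and the carbonyl group on C4 is s-trans: its oxygen lies on the side of its bond to C4 away from the double bond C4-C8. Every other level below is a single point on those geometries. So two questions are open. How high is the saddle point at each level, and what is the reaction energy at each?

Energies are given in electronic energy at B3LYP-D3(BJ)/def2-SVP in the gas phase and a barrier is counted from the separated molecules, unless something else is named. For the climb to the saddle point, the calculation gives a barrier that comes to 12.0 kcal/mol above the separated molecules, in electronic energy at B3LYP-D3(BJ)/def2-SVP in the gas phase. The closed ring comes with a -30.4 kcal/mol reaction energy between the separate, relaxed molecules of the two sides, in electronic energy at B3LYP-D3(BJ)/def2-SVP in the gas phase.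

Take B3LYP/def2-SVP next, which keeps the basis set of the geometry's own level: what does it give? Its single points yield a barrier that comes to 18.3 kcal/mol above the separated molecules, in electronic energy at B3LYP/def2-SVP//B3LYP-D3(BJ)/def2-SVP in the gas phase. For the two sides, the answer is a -24.7 kcal/mol reaction energy between the separate, relaxed molecules of the two sides, in electronic energy at B3LYP/def2-SVP//B3LYP-D3(BJ)/def2-SVP in the gas phase. With B3LYP-D3(BJ)/def2-SVP as the reference, B3LYP/def2-SVP//B3LYP-D3(BJ)/def2-SVP gives a barrier, counted from the separated molecules, that is 6.3 kcal/mol higher, in electronic energy in the gas phase.

Now swap the basis set and ask the same of B3LYP/6-31G(d). This single-point calculation arrives at a barrier that comes to 16.0 kcal/mol above the separated molecules, in electronic energy at B3LYP/6-31G(d)//B3LYP-D3(BJ)/def2-SVP in the gas phase. Between the two sides stands a -29.0 kcal/mol reaction energy between the separate, relaxed molecules of the two sides, in electronic energy at B3LYP/6-31G(d)//B3LYP-D3(BJ)/def2-SVP in the gas phase. With B3LYP-D3(BJ)/def2-SVP as the reference, B3LYP/6-31G(d)//B3LYP-D3(BJ)/def2-SVP gives a barrier, counted from the separated molecules, that is 4.0 kcal/mol higher, in electronic energy in the gas phase.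

What remains is another functional on that basis set, M06-2X/6-31G(d). Here the saddle point has a barrier that comes to 11.7 kcal/mol above the separated molecules, in electronic energy at M06-2X/6-31G(d)//B3LYP-D3(BJ)/def2-SVP in the gas phase. The ring then comes with a -41.0 kcal/mol reaction energy between the separate, relaxed molecules of the two sides, in electronic energy at M06-2X/6-31G(d)//B3LYP-D3(BJ)/def2-SVP in the gas phase. With B3LYP-D3(BJ)/def2-SVP as the reference, M06-2X/6-31G(d)//B3LYP-D3(BJ)/def2-SVP moves the barrier, counted from the separated molecules, by no more than 0.3 kcal/mol, in electronic energy in the gas phase: the two values count as about the same.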